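`COC(=O)[c:3]1nc[cH:1][n:6][n:9]1.c1csc([C:5]#[CH:8])c1`

How far, and which way, is the barrier of the step below corrected between two kinds of energy, and what margin belongs on a further step of its class? Read from the drawing, a methyl ester group sits on C3 of the six-membered ring and a hydrogen sits on C1, and the ring neighbours of C3 are N9 and the ring's third nitrogen. On the alkyne, a thiophene ring, joined through the carbon next to its sulfur, sits on C5, and a hydrogen sits on C8. The reaction as drawn is `COC(=O)[c:3]1nc[cH:1][n:6][n:9]1.c1csc([C:5]#[CH:8])c1>>COC(=O)[c:3]1nc[cH:1][c:5](-c2cccs2)[cH:8]1.[N:6]#[N:9]`. As drawn, from left to right, this step is a Diels-Alder reaction of a triazine or pyridazine with an alkyne in which dinitrogen leaves in the same kinetic step. From the saddle point the path followed at this level leads down to the aromatic ring and dinitrogen and passes the bicyclic adduct's geometry without stopping at a minimum. The triazine is a ring of three nitrogens and three carbons, with N9 and N6 adjacent, and C3 and C1 stand opposite each other across it. The alkyne has C5 and C8 as its two carbons, with C8 at the terminal end. C3-C8 forms and C1-C5 forms, while C3-N9 breaks and N6-C1 breaks, all in the same step. N9 and N6 leave the ring as dinitrogen, whose triple bond is N9-N6. What is new in `COC(=O)[c:3]1[cH:8][c:5](-c2cccs2)[cH:1]cn1` is a pyridine ring with C8 and C5 in the places of N9 and N6, and C8-C5, triple in the alkyne, is one of its ring bonds. C8, bearing a hydrogen, stands between C3 with the ester group and C5 with the thiophene ring. In this class two molecules meet at the saddle point; level, geometries and harmonic frequencies: B3LYP-D3(BJ)/def2-SVP; ideal gases, 298.15 K, 1 atm each; barriers count from the separated molecules. Zero-point energy, thermal enthalpy and entropy all change on the way up; the first two changes, and minus the temperature times the third, make the electronic barrier a free energy of activation. The electronic barrier of this step, 17.5 kcal/mol, becomes 30.2 kcal/mol in free energy: the correction amounts to +12.7 kcal/mol. By itself the entropy term is +12.6 kcal/mol: two molecules that moved freely are one unit at the saddle point, and that motion is now vibration. Counted over 40 of the class's steps, the correction has a median of +13.8 kcal/mol; the middle four fifths reach from +12.2 kcal/mol to +14.7 kcal/mol; the step told here lies inside that range. The rule to carry over: electronic barrier plus 13.8 kcal/mol gives the barrier in free energy, within 1.6 kcal/mol for at least four in five counted steps. The rule's answer for this step is 31.3 kcal/mol, the calculated barrier 30.2 kcal/mol; they part by 1.1 kcal/mol: inside the margin.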